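Which bonds change in the step `C=[C:6](/[C:2](C)=[CH:7]/C)[N:4](C)N>>C=[C:6]1[C-:2](C)[C@@H:7](C)[N@@+:4]1(C)N`, and how far and which way is its barrier corrected? C6 carries a methylene group and the nitrogen N4, and it is joined to C2. C2 bears a methyl group and stands in a double bond to C7, which holds one hydrogen and a methyl group. N4 bears a methyl group and an amino group beside its bond to C6. In this step a carbon-nitrogen bond forms and a carbon-carbon double bond becomes a single bond; the steps of its class, steps that start from one molecule, taken from a public data set and computed anew, all share this pattern of bonds between the same elements. The class takes in which changing bonds share an atom and leaves out all else in a structure; in size the members go up to 10 non-hydrogen atoms. The reactant is an open chain: a conjugated diene with a hydrazine unit on C6, attached through N4, and it has no formal charge. The new bond N4-C7 joins the two ends of the chain N4, C6, C2, C7. C2-C7 drops to a single bond. The product holds a four-membered ring of one nitrogen and three carbons. N4 is now a quaternary nitrogen with a formal positive charge, bonded to C6, C7, a methyl group and an amino group. C2 now bears a formal negative charge. C7 now bears a bond to N4, and both C7 and N4 are drawn as stereocentres. One level throughout, B3LYP-D3(BJ)/def2-SVP, gas phase, geometries and harmonic frequencies included; in this class one molecule passes through the saddle point; each barrier is taken from the minimum at the reactant end of the path. No vibration is ever at rest; what all of them keep at absolute zero is the zero-point energy, and its change enters the barrier. A correction of -2.3 kcal/mol leads from this step's barrier of 60.1 kcal/mol in electronic energy to 57.8 kcal/mol with zero-point energy. Among 77 steps of this class the correction runs from -2.7 kcal/mol to -1.3 kcal/mol in four cases of five, with -2.0 kcal/mol as its median; the step told here lies inside that range. With 2.0 kcal/mol taken off, the electronic barrier met the barrier with zero-point energy within 0.7 kcal/mol in at least four of five counted steps; the same serves for a further step of the class. Tried on this step: 60.1 kcal/mol with 2.0 kcal/mol taken off comes to 58.1 kcal/mol; the calculation gives 57.8 kcal/mol: 0.3 kcal/mol off, inside the margin.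

How often such an estimate holds was counted on some computed cases of the class; for further cases it may hold less often.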